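Which groups sit at the reacting atoms? In `C=C[C:1]#[N+:8][O-:2]` a vinyl group stands on C1, which is joined to N8, and N8 carries O2 with its formal negative charge. In `COC(=O)[C:9](F)=[CH2:6]` the carbon C9 holds a fluorine atom and a methyl ester group, while C6 is a plain methylene end.

What has to happen? C1-C6 forms and O2-C9 forms, and the product `C=C[C:1]1=[N:8][O:2][C@@:9](F)(C(=O)OC)[CH2:6]1` holds a ring of five atoms as drawn, with fluorine and ester on the carbon next to the ring oxygen.

How high would the climb be, judged from the structures alone? The forecaster reasoned that ester and fluorine make the alkene electron-poor and give it a low empty orbital. It reasoned that the filled orbital of the other molecule lies high, so that the overlap should be good. The s-cis arrangement was expected to cost next to nothing, so the barrier should lie in the low range.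

What would the step release? The forecaster argued that two pi bonds turn into two sigma bonds while the carbon-nitrogen double bond should stay conjugated with the vinyl group. It thought that the fully substituted C9 and the lost conjugation of the ester would take back a part of the gain.

Before any energy, the convention: the level is ωB97M-V/def2-TZVP//B3LYP-D3(BJ)/def2-SVP in the gas phase and the energies are given in electronic energy, unless something else is named; a barrier is counted from the separated molecules.

The saddle point, where the reacting atoms form a ring of five, stands as an 11.0 kcal/mol barrier in electronic energy above the separated molecules at ωB97M-V/def2-TZVP//B3LYP-D3(BJ)/def2-SVP in the gas phase. The blind forecast of 11.0 kcal/mol for the barrier in electronic energy above the separated molecules at ωB97M-V/def2-TZVP//B3LYP-D3(BJ)/def2-SVP in the gas phase was exactly right, which counts as a hit.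

On the other side of the saddle point lies a reaction energy of -55.9 kcal/mol in electronic energy between the separate, relaxed molecules of the two sides at ωB97M-V/def2-TZVP//B3LYP-D3(BJ)/def2-SVP in the gas phase. For this energy, the blind forecast of -50.0 kcal/mol for the reaction energy in electronic energy between the separate, relaxed molecules of the two sides at ωB97M-V/def2-TZVP//B3LYP-D3(BJ)/def2-SVP in the gas phase was 5.9 kcal/mol too high.

What does the kind of energy do to the barrier? Zero-point energy is the vibrational energy that a molecule keeps even in its lowest state. With it included, going from electronic energy to electronic energy with zero-point energy at B3LYP-D3(BJ)/def2-SVP in the gas phase moves the barrier, counted from the separated molecules, by 0.8 kcal/mol, which counts as about the same. One kind further, going from electronic energy to enthalpy at B3LYP-D3(BJ)/def2-SVP in the gas phase moves the barrier, counted from the separated molecules, by 0.3 kcal/mol, which counts as about the same.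

And the free energy? Here going from electronic energy to free energy (harmonic, 1 atm) at B3LYP-D3(BJ)/def2-SVP in the gas phase raises the barrier, counted from the separated molecules, by 13.4 kcal/mol. With the other treatment of the low modes, going from electronic energy to free energy (low modes after Grimme, 1 atm) at B3LYP-D3(BJ)/def2-SVP in the gas phase raises the barrier, counted from the separated molecules, by 13.9 kcal/mol. At the other standard state the saddle point stands as a 22.5 kcal/mol barrier in free energy (harmonic, 1 M) above the separated molecules at ωB97M-V/def2-TZVP//B3LYP-D3(BJ)/def2-SVP in the gas phase.

What do other levels give on the same geometries? Side by side, keeping the structures of the saddle point and of the minima on both sides as B3LYP-D3(BJ)/def2-SVP gave them, the barrier in electronic energy above the separated molecules in the gas phase is 5.8 kcal/mol at B3LYP-D3(BJ)/def2-SVP, 8.7 kcal/mol at B3LYP-D3(BJ)/def2-TZVP, 11.6 kcal/mol at ωB97X-D/6-311+G(d,p) and 11.0 kcal/mol at ωB97M-V/def2-TZVP.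

Does a surrounding medium matter? For the one solvent, going from the gas phase to the SMD (solvation model based on density) continuum model of acetonitrile at B3LYP-D3(BJ)/def2-SVP, in electronic energy, moves the barrier, counted from the separated molecules, by 0.1 kcal/mol, which counts as about the same. For the other, going from the gas phase to the SMD (solvation model based on density) continuum model of toluene at B3LYP-D3(BJ)/def2-SVP, in electronic energy, moves the barrier, counted from the separated molecules, by 0.6 kcal/mol, which counts as about the same.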